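As drawn, `C[n:3]1[n:9][n:7][c:6](-c2ccccc2-c2cccc(F)c2)[n:1]1` carries a methyl group on N3 and a substituted phenyl ring on C6, while N1, N9 and N7 bear no substituent. The reaction, with the same labels on both sides, is `C[n:3]1[n:9][n:7][c:6](-c2ccccc2-c2cccc(F)c2)[n:1]1>>C[N-:3][N+:1]#[C:6]c1ccccc1-c1cccc(F)c1.[N:9]#[N:7]`. The step drawn here, read from left to right, is a loss of dinitrogen from a 2,5-disubstituted tetrazole to a nitrile imine.

The starting molecule is built on a five-membered ring of four nitrogen atoms and one carbon atom. Around that ring the atoms run N3, N9, N7, C6, N1 and back to N3. N1 therefore stands between the two substituted atoms, and the unsubstituted pair N9 and N7 lies on the other side of the ring. The phenyl ring on C6 has a substituent of its own: the ring carbon next to the one bonded to C6 bears a second phenyl ring, in the ortho position. That second ring carries a single fluorine atom, meta to the link between the two phenyl rings.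

Two bonds of the tetrazole ring break in this step: C6-N7 and N3-N9. Each joins a substituted ring atom to a member of the unsubstituted pair. No bond forms between atoms that were apart in the reactant. Breaking the two bonds takes N9 and N7 out of the ring as `[N:9]#[N:7]`, drawn with a triple bond between them. What remains is the open chain `C[N-:3][N+:1]#[C:6]c1ccccc1-c1cccc(F)c1`. In it, C6 parts from N7 and keeps N1 and its phenyl ring; N3 parts from N9 and keeps N1 and its methyl group. The chain thus runs from C6 through N1 to N3. The drawn product has a triple bond at C6-N1, a positive formal charge on N1 and a negative formal charge on N3. C6-N1 and N9-N7 are both ring bonds of the reactant that survive the step, and each is drawn as a triple bond on the product side. The methyl group, the two phenyl rings and the fluorine atom stand on the list of changing bonds nowhere, and they pass through the step as drawn.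

Energies are electronic, at B3LYP-D3(BJ)/def2-SVP in the gas phase, counted from the minimum at the reactant end of the path; how far a bond has come means the share made of its change in Wiberg bond order between the path's two ends. The step has a barrier of 41.9 kcal/mol and a reaction energy of +20.9 kcal/mol. The saddle point has C6-N7 at 1.81 Å (bond order 0.53) and N3-N9 at 2.14 Å (bond order 0.34). On the mean the two breaking bonds have come 68% of their way at the saddle point; the 215 steps of its class computed alike show a median of 68%, eight of ten between 67% and 70%: this step lies at that median. Of these steps the half with a reaction energy of +18.9 kcal/mol or under has its saddle points at a median of 68%, the other half at 68%: within a point of each other: in this class the two halves do not part; this step is of the more uphill half. Its class beside two others computed alike, in the order of their median reaction energies; each gives that median and the median of how far the bonds have come at the saddle points: a 1,3-dipolar cycloaddition of an azomethine ylide to an alkyne, 123 steps: -67.2 kcal/mol, 21%; a four-electron ring opening of a 2H-oxete, 210 steps: -27.6 kcal/mol, 48%; this step's class, 215 steps: +18.9 kcal/mol, 68%. A next step of this step's class has 2 points to allow for around the class's median: eight of ten or more of its steps keep within that.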